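`CC(C)[C@@H:7]([CH2:6][CH:4]=[CH2:9])[CH:8]=[CH2:2]`

Let us start at the board with what has to happen to the bonds. C9-C2 forms and C6-C7 breaks. Around them, C4-C6 rises to a double bond and C7-C8 rises to a double bond, while C9-C4 drops to a single bond and C8-C2 drops to a single bond. We draw the reactant `CC(C)[C@@H:7]([CH2:6][CH:4]=[CH2:9])[CH:8]=[CH2:2]` on the left and the product `CC(C)/[CH:7]=[CH:8]/[CH2:2][CH2:9][CH:4]=[CH2:6]` on the right. C7 carries the isopropyl group and is a saturated stereocentre in the reactant; in the product it is one end of an alkene. The two vinyl ends, C9 and C2, are the carbons that meet. At the saddle point the reacting atoms form a ring of six atoms, and the calculation finds it as a chair.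

How high does this saddle point lie above the reactant, and how much does that height move when we change the level while keeping the structures? We need a convention before any value goes on the board: energies are given in electronic energy at B3LYP-D3(BJ)/def2-SVP in the gas phase, unless something else is named, and a barrier is counted from the reactant at its lowest located minimum. For the climb at the level that found the geometries, the calculation gives a barrier of 31.7 kcal/mol in electronic energy above the reactant at its lowest located minimum at B3LYP-D3(BJ)/def2-SVP in the gas phase. For the balance between the two sides it gives a -2.7 kcal/mol reaction energy in electronic energy between the separate, relaxed molecules of the two sides at B3LYP-D3(BJ)/def2-SVP in the gas phase.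

Now we walk through the other levels by name, beginning with the same family. The calculation gives a barrier of 32.5 kcal/mol in electronic energy above the reactant at its lowest located minimum at B3LYP/6-31G(d)//B3LYP-D3(BJ)/def2-SVP in the gas phase. As for the shift, set against B3LYP-D3(BJ)/def2-SVP, B3LYP/6-31G(d)//B3LYP-D3(BJ)/def2-SVP moves the barrier, counted from the reactant at its lowest located minimum, by 0.8 kcal/mol, which counts as about the same, both in electronic energy in the gas phase. Next we ask what the triple-zeta single point says, and the calculation gives a barrier of 31.5 kcal/mol in electronic energy above the reactant at its lowest located minimum at B3LYP-D3(BJ)/def2-TZVP//B3LYP-D3(BJ)/def2-SVP in the gas phase. Here, set against B3LYP-D3(BJ)/def2-SVP, B3LYP-D3(BJ)/def2-TZVP//B3LYP-D3(BJ)/def2-SVP moves the barrier, counted from the reactant at its lowest located minimum, by 0.3 kcal/mol, which counts as about the same, both in electronic energy in the gas phase.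

We turn to the next name in the row. The calculation gives a barrier of 32.5 kcal/mol in electronic energy above the reactant at its lowest located minimum at PBE0-D3(BJ)/def2-TZVP//B3LYP-D3(BJ)/def2-SVP in the gas phase, and set against B3LYP-D3(BJ)/def2-SVP, PBE0-D3(BJ)/def2-TZVP//B3LYP-D3(BJ)/def2-SVP moves the barrier, counted from the reactant at its lowest located minimum, by 0.8 kcal/mol, which counts as about the same, both in electronic energy in the gas phase. One level is left on the board. What does it make of the same chair? The calculation gives a barrier of 35.8 kcal/mol in electronic energy above the reactant at its lowest located minimum at M06-2X/def2-TZVP//B3LYP-D3(BJ)/def2-SVP in the gas phase. For the reaction energy it gives a -1.8 kcal/mol reaction energy in electronic energy between the separate, relaxed molecules of the two sides at M06-2X/def2-TZVP//B3LYP-D3(BJ)/def2-SVP in the gas phase. As for the shift, set against B3LYP-D3(BJ)/def2-SVP, M06-2X/def2-TZVP//B3LYP-D3(BJ)/def2-SVP raises the barrier, counted from the reactant at its lowest located minimum, by 4.1 kcal/mol, both in electronic energy in the gas phase.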